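The reactant `C[C@@:2]1(O)[CH2:6][C@H:3]1O` is a three-membered carbon ring made of C2, C3 and C6. C2 carries a methyl group and a hydroxyl group, C3 carries a hydroxyl group and one hydrogen, and C6 is the ring methylene that holds H6. The product `C[C@H:2](O)/[CH:6]=[CH:3]/O` is an open chain. Comparing the two drawings, C2-C3 breaks, C6-H6 breaks and C2-H6 forms. C6-C3 rises to a double bond. The hydroxyl group on C3 thus sits on an alkene carbon in the product, and C2 becomes a saturated carbon with methyl, hydroxyl and the former H6. The four reacting atoms, C2, C3, C6 and H6, form a four-membered ring at the transition state. No second molecule takes part.

What would one expect from these drawings alone? The forecaster reasoned that the ring bond between the two oxygen-bearing carbons should give way readily upon stretching. It thought that the hydroxyl group on C3 and the methyl and hydroxyl groups on C2 would stabilise whatever character develops at those carbons, and that this should bring the barrier below that of an unsubstituted ring. The forecaster judged the hydrogen shift to be geometrically awkward, so that the carbon-carbon bond should be largely gone at the saddle point. The hydrogen was expected to sit still closer to C6 than to C2. A wide C2-C3 separation and a stretched C2-H6 contact were therefore expected, with the carbon-carbon bond order expected to be the further changed of the two.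

The geometry of the saddle point is the place to begin. The calculation gives C2-H6 at 1.17 Å and C6-H6 at 1.59 Å and C2-C3 at 1.56 Å at the transition state. The forecast that the hydrogen would still sit closer to C6 than to C2 does not hold. For reference, the ring shows C2-C3 measuring 1.51 Å in the reactant as the data set optimised it and C6-H6 measuring 1.09 Å, and the open chain shows C2-H6 measuring 1.11 Å in the product as the data set optimised it. On the ring bond: the blind forecast of 2.25 Å for C2-C3 at the transition state came out 0.69 Å too long. On the new bond to hydrogen: the forecast of 1.45 Å for C2-H6 came out 0.28 Å too long.

How far has each bond come? A convention is needed here: charges are IAO charges and bond orders are Wiberg bond orders in the IAO basis, at B3LYP-D3(BJ)/def2-SVP on the data set's geometries. The calculation finds that C2-H6 has made 77% of its change in bond order at the transition state, and C6-H6 has made 78% of its change in bond order. For the ring bond, C2-C3 has made 7% of its change in bond order. The bond orders themselves speak the same language, because the bond order of C6-H6 at the transition state, 0.21, is smaller than that of C2-C3, 0.87. The fourth bond of the ring of reacting atoms appears as C6-C3 with a bond order of 1.10 at the transition state. On the two bonds at C2: the blind forecast that C2-C3 would be further along than C2-H6 at the transition state does not hold: at the transition state, C2-H6 is further along than C2-C3. Averaged, the three forming and breaking bonds have made 54% of their change in bond order on average at the transition state, and by that count the transition state is central. Does the migrating hydrogen carry much charge? The calculation gives H6 with a charge of 0.14 e in the reactant as the data set optimised it and H6 with a charge of 0.18 e at the transition state.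

Only now the energies, with their convention: unless something else is named, an energy here is an enthalpy at B97-D3/def2-mSVP in the gas phase, and a barrier is counted from the reactant as the data set optimised it. The energies at B97-D3/def2-mSVP are those of the data set of Grambow, Pattanaik and Green; the set checked that the motion of the imaginary mode fits the bonds that change and reports no path followed down from the saddle point; bond orders, charges and any energy named at B3LYP-D3(BJ)/def2-SVP are ours, on the data set's geometries. For the forward step the calculation gives a barrier of 69.5 kcal/mol in enthalpy at B97-D3/def2-mSVP in the gas phase (above the reactant as the data set optimised it). On this height: the blind forecast of 48.0 kcal/mol for the barrier in enthalpy at B97-D3/def2-mSVP in the gas phase (above the reactant as the data set optimised it) came out 21.5 kcal/mol too low. The two sides are separated by a reaction energy of -8.6 kcal/mol in enthalpy at B97-D3/def2-mSVP in the gas phase (between the two sides as the data set optimised them). The back reaction, which closes the ring again, is given a 78.1 kcal/mol reverse barrier in enthalpy at B97-D3/def2-mSVP in the gas phase (above the product as the data set optimised it).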